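What could the forecaster see? Two drawn structures, the list of bonds that change, the method, the medium. What not? Any length, any energy, any bond order from the calculation. I start from the same place.

The reactant is `C[C@H:1]1CN[C:8](=O)[O:5]1`. It is a ring of five atoms. C1 carries a methyl group and H1, and it is bonded to O5. O5 is bonded to C8, which also carries a doubly bonded oxygen and the ring nitrogen. The product is `C[C:1](CN[CH:8]=O)=[O:5]`, an open chain. I read off the changes. C1-H1 breaks. C8-H1 forms. C8-O5 breaks, so the ring opens. C1-O5 rises to a double bond. C1 ends as a ketone carbon and C8 as a formyl carbon on nitrogen. The reacting atoms H1, C1, O5 and C8 form a ring of four atoms at the saddle point.

Now the forecast. The forecaster pictured a hydride passing from C1 to C8 inside that tight ring, which it thought would leave poor room for overlap. It reasoned that donation from the ring nitrogen should make C8 a reluctant receiver of hydride. It thought the methyl group on C1 would help somewhat with positive character growing there. From this the forecaster concluded that the barrier should be very high. It judged the overall change to be roughly thermoneutral, so the saddle point should lie near the middle of the path. For the geometry it expected C8-H1 to be somewhat stretched beyond a normal bond to hydrogen, and it expected C8-O5 to be pulled considerably beyond a single bond.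

I go to the geometry. How far is H1 from its new partner? The optimised saddle point has a C8-H1 distance of 1.50 Å at the transition state, against a C8-H1 distance of 1.12 Å at the product end of the path. The blind forecast of 1.35 Å for C8-H1 at the transition state is 0.15 Å shorter than the calculated value and counts as a hit.

Next the ring bond that opens. It starts with a C8-O5 distance of 1.37 Å at the reactant end of the path, and the calculation finds a C8-O5 distance of 1.95 Å at the transition state. On this bond, the forecast of 1.85 Å for C8-O5 is 0.10 Å shorter than the calculated value and counts as a hit.

The third bond is C1-H1. Here C1-H1 at the transition state, 1.46 Å, is shorter than C8-H1, 1.50 Å.

Now, how far have the bonds come? A convention comes in here: the bond orders are of Wiberg's kind, in the IAO basis and the charges are IAO charges, at B3LYP-D3(BJ)/def2-SVP. C8-H1 stands at 40% of its change in bond order at the transition state. C1-H1 stands at 55% of its change in bond order. C8-O5 stands at 66% of its change in bond order. On average the three forming and breaking bonds stand at 54% of their change in bond order. Where the saddle point lies on the path: the blind forecast that the transition state would be central holds: the transition state is central.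

I check the motion at the top. The structure has a single imaginary frequency of 1429i cm-1. Of the stretching of the three forming and breaking bonds in the imaginary mode, C8-H1 makes up 54%, and of the stretching of the three forming and breaking bonds in the imaginary mode, C1-H1 makes up 45%. It is the hydrogen that moves.

What remains is the height. The convention for energies: unless something else is named, an energy here is an electronic energy at M06-2X/def2-TZVP on geometries from B3LYP-D3(BJ)/def2-SVP in the gas phase, and a barrier is counted from the minimum at the reactant end of the path. The climb comes out as a barrier of 93.3 kcal/mol in electronic energy above the minimum at the reactant end of the path at M06-2X/def2-TZVP//B3LYP-D3(BJ)/def2-SVP in the gas phase. The blind forecast of 65.0 kcal/mol for the barrier in electronic energy above the minimum at the reactant end of the path at M06-2X/def2-TZVP//B3LYP-D3(BJ)/def2-SVP in the gas phase lies 28.3 kcal/mol under the calculated value.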